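The forecaster had the structures, the bonds that change and the question before it, and it had no number from the calculation. The reaction as drawn is `CC[C:4](C)=[N+:9]=[N-:2].C1COC(C[C:3]#[CH:5])O1>>CC[C@:4]1(C)[N:9]=[N:2][C:3](CC2OCCO2)=[CH:5]1`. The step drawn here, read from left to right, is a 1,3-dipolar cycloaddition of a diazo compound to an alkyne. Partner A is `CC[C:4](C)=[N+:9]=[N-:2]`, which bears N2, C4 and N9, and partner B is `[CH:5]#[C:3]CC1OCCO1`, which bears C3 and C5.

In partner A, C4 carries a methyl group and an ethyl group and is doubly bonded to N9, and N2 stands at the end of the diazo group. In partner B, C3 and C5 are joined by the triple bond. C5 carries the terminal hydrogen, and C3 carries a methylene group that links it to a five-membered ring with two oxygen atoms. Two bonds form, C4-C5 and N2-C3, and they close a new five-membered ring of C4, N9, N2, C3 and C5. In the product as drawn, C4 has four single bonds, N9 and N2 are joined by a double bond, and C3 and C5 are joined by another. C4-N9 drops to a single bond.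

From these structures the forecaster reasoned that C4 would be the nucleophilic end of the diazo group. It reasoned that C5 would be the more electrophilic alkyne carbon. The forecaster expected the two alkyl groups on C4 to raise the frontier orbital of the diazo compound and to help the reaction. It expected those same groups to oppose the approach to the alkyne to some degree. The substituent on C3 should act as a spectator that would leave the alkyne unactivated. The forecaster reasoned from these points to a single figure for the barrier. The forecaster reasoned that two pi bonds would be traded for two sigma bonds, so that the step should release much energy. It concluded that the transition state should be early. The forecaster expected both new bonds to be long at that point, with C4-C5 the shorter contact. The forecaster guessed a length for each.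

The energies come first. What follows is electronic energy at ωB97M-V/def2-TZVP on geometries from B3LYP-D3(BJ)/def2-SVP in the gas phase, with each barrier counted from the separated molecules, wherever nothing else is named. Across the whole step the calculation yields a reaction energy that comes to -60.2 kcal/mol in electronic energy between the separate, relaxed molecules of the two sides at ωB97M-V/def2-TZVP//B3LYP-D3(BJ)/def2-SVP in the gas phase. The climb to the saddle point can be divided into two costs of distortion and one term of interaction. The electronic distortion energy of partner A at B3LYP-D3(BJ)/def2-SVP in the gas phase, 15.7 kcal/mol, is larger than that of partner B, 9.3 kcal/mol. Against these stands an electronic interaction energy of -17.1 kcal/mol between the two distorted partners at the transition state at B3LYP-D3(BJ)/def2-SVP in the gas phase. The 15.7 kcal/mol of electronic energy to distort partner A, the 9.3 kcal/mol of electronic energy to distort partner B and the electronic interaction energy of -17.1 kcal/mol between them add up to the barrier of 7.9 kcal/mol in electronic energy above the separated molecules at B3LYP-D3(BJ)/def2-SVP in the gas phase. The main figure for the step is a barrier that comes to 11.6 kcal/mol in electronic energy above the separated molecules at ωB97M-V/def2-TZVP//B3LYP-D3(BJ)/def2-SVP in the gas phase. The blind forecast of 13.0 kcal/mol for the barrier in electronic energy above the separated molecules at ωB97M-V/def2-TZVP//B3LYP-D3(BJ)/def2-SVP in the gas phase was 1.4 kcal/mol too high, which counts as a hit.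

Next come the frontier orbitals of the two molecules. Partner A has the HOMO of partner A at -5.3 eV at B3LYP-D3(BJ)/def2-SVP and the LUMO of partner A at -1.0 eV at B3LYP-D3(BJ)/def2-SVP. Partner B has the HOMO of partner B at -7.0 eV at B3LYP-D3(BJ)/def2-SVP and the LUMO of partner B at 1.1 eV at B3LYP-D3(BJ)/def2-SVP. The gap from the HOMO of partner B to the LUMO of partner A at B3LYP-D3(BJ)/def2-SVP, 6.0 eV, is smaller than the gap from the HOMO of partner A to the LUMO of partner B at B3LYP-D3(BJ)/def2-SVP, 6.4 eV.

The geometry of the saddle point comes next. The optimised structure has a C4-C5 distance of 2.23 Å at the transition state. The forecast of 2.30 Å for C4-C5 was 0.07 Å too long, which counts as a hit. At the other end of the path stands a C4-C5 distance of 1.50 Å at the product end of the path. The other new bond shows an N2-C3 distance of 2.37 Å at the transition state. The forecast of 2.60 Å for N2-C3 was 0.23 Å too long. The path closes on an N2-C3 distance of 1.44 Å at the product end of the path.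

How far have the bonds come at the saddle point? The bond orders are of Wiberg's kind, in the IAO basis and the charges are IAO charges, at B3LYP-D3(BJ)/def2-SVP. The forming bonds show C4-C5 with a bond order of 0.29 at the transition state and N2-C3 with a bond order of 0.23. Among the bonds already present, the same structure has C4-N9 with a bond order of 1.29, N9-N2 with a bond order of 2.26 and C5-C3 with a bond order of 2.58. Charge moves between the molecules as well: partner A has given up 0.11 e of charge at the transition state, and partner B has taken up 0.11 e of charge at the transition state. In terms of progress, C4-C5 has made 29% of its change in bond order at the transition state, and N2-C3 has made 21% of its change in bond order. The two forming bonds have made 25% of their change in bond order on average. The blind forecast that the transition state would be early holds: this is an early transition state.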